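Notes to self on the hydroxyl addition across the nitrogen-nitrogen double bond. The forecaster saw the drawn structures, the list of bonds that change, the level and the medium. It saw no computed number at all. The step as drawn is `OC[OH:8].[H]/[N:4]=[N:7]\N>>N[N:7]([NH2:4])[O:8]CO`. For naming, partner A is `OC[OH:8]`, which bears H8 and O8, and partner B is `[H]/[N:4]=[N:7]\N`, which bears N4 and N7. Reading the drawing: O8-H8 breaks, N4-H8 forms, N7-O8 forms, and N7-N4 drops to a single bond. N7 carries an amino group, and the carbon next to O8 carries a second hydroxyl group. The reacting atoms form a ring of four atoms at the transition state.

The forecast, in short. The forecaster reasoned that a four-membered ring is poorly suited to handing over a proton, so that the step should be costly with no further molecule to relay H8. It thought the amino group on N7 would push density toward N4, which should make N4 the proton acceptor and N7 the end that oxygen attacks. The second hydroxyl group was thought to make H8 somewhat more acidic. The forecaster concluded that these effects would bring the barrier down, but that the step would still be hard. For the geometry it expected the proton to be on its way with O8-H8 stretched, while N7-O8 should still be long. The forecaster judged that forming and breaking would both stand about midway and that the reaction would release little energy, so it guessed a central transition state.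

Now the computed side, geometry to start with. The optimised saddle point has a single imaginary frequency of 404i cm-1, and of the stretching of the three forming and breaking bonds in the imaginary mode, O8-H8 makes up 90%. The breaking bond goes from an O8-H8 distance of 0.97 Å at the reactant end of the path to an O8-H8 distance of 1.66 Å at the transition state. On that length, the forecast of 1.25 Å for O8-H8 came out 0.41 Å too short. The proton's new bond shows an N4-H8 distance of 1.07 Å, set against an N4-H8 distance of 1.02 Å at the product end of the path. Then the heavy-atom contact: the calculation finds an N7-O8 distance of 2.23 Å at the transition state, against an N7-O8 distance of 1.50 Å at the product end of the path. The blind forecast of 1.85 Å for N7-O8 at the transition state came out 0.38 Å too short.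

Next question: what does it cost to get there? Convention for my energies: what follows is electronic energy at M06-2X/def2-TZVP on geometries from B3LYP-D3(BJ)/def2-SVP in the gas phase wherever nothing else is named, with each barrier counted from the separated molecules. Splitting the climb into its parts, the electronic distortion energy of partner B at B3LYP-D3(BJ)/def2-SVP in the gas phase, 7.8 kcal/mol, is smaller than that of partner A, 88.0 kcal/mol. Against this stands an electronic interaction energy of -60.0 kcal/mol between the two distorted partners at the transition state at B3LYP-D3(BJ)/def2-SVP in the gas phase. Across the three levels, on the geometries optimised at B3LYP-D3(BJ)/def2-SVP, the saddle point's and those of the minima on both sides, the barrier in electronic energy above the separated molecules in the gas phase comes to 35.9 kcal/mol at B3LYP-D3(BJ)/def2-SVP, 46.2 kcal/mol at ωB97M-V/def2-TZVP and 48.7 kcal/mol at M06-2X/def2-TZVP. For the height of the step, the blind forecast of 38.0 kcal/mol for the barrier in electronic energy above the separated molecules at M06-2X/def2-TZVP//B3LYP-D3(BJ)/def2-SVP in the gas phase came out 10.7 kcal/mol too low.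

Finally, how far have the bonds come at the saddle point? A note on definitions: charges are IAO charges and bond orders are Wiberg bond orders in the IAO basis, at B3LYP-D3(BJ)/def2-SVP. Bond by bond, O8-H8 stands at 81% of its change in bond order at the transition state, and N4-H8 stands at 79% of its change in bond order. By contrast, N7-O8 stands at 36% of its change in bond order. The double bond shows an N7-N4 bond order of 1.35. As an overall figure, on average the three forming and breaking bonds stand at 65% of their change in bond order. As to where the saddle point sits on the path, the blind forecast that the transition state would be central does not hold: this is a late transition state.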